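What happens to the atoms along the path of this reaction, `Fc1cccc(S[C:8]([O:4][CH2:6][CH:1]=[CH2:3])=[S:7])c1>>Fc1cccc(S[C:8](=[O:4])[S:7][CH2:3][CH:1]=[CH2:6])c1`?

Let us take it patiently and begin with the drawing. On the left, C8 bears three atoms other than carbon: O4, S7 and a second sulfur. S7 is joined to C8 by a double bond, and O4 is joined to it by a single bond. The second sulfur carries a benzene ring with a fluorine meta to it, and that sulfur and its ring look alike on both sides of the arrow. O4 carries the allyl chain through C6, which is linked to C1, and C1 is joined to C3 by a double bond.

Now look at the right side. There the chain hangs on S7 through C3, and its double bond joins C1 to C6, so the two ends of the chain have traded roles. S7-C3 forms and O4-C6 breaks. C8-O4 rises to a double bond and S7-C8 drops to a single bond. C6-C1 rises to a double bond and C1-C3 drops to a single bond. As drawn, from left to right, this step is a concerted [3,3] rearrangement of an O-allylic thiono compound to the S-allylic thiolo compound. The atoms S7, C8, O4, C6, C1 and C3 make up the ring in which all this goes on, so keep those six in view.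

We need two conventions for the walk along the path. The setting, unless another is named: electronic energy, B3LYP-D3(BJ)/def2-SVP, the gas phase; a barrier is measured from the minimum at the reactant end of the path. By bond order is meant the Wiberg bond order in the IAO basis, by charge the IAO charge. Along the path the bonds change in one stage.

Where does the transition state lie? The transition state comes at 35% of the stretch of the path in which the bonds change. Take S7-C3 and O4-C6 at that point: 35% of the way along the stretch of the path in which the bonds change the electronic energy at B3LYP-D3(BJ)/def2-SVP in the gas phase lies 24.9 kcal/mol above the minimum at the reactant end of the path; S7-C3 measures 2.59 Å (bond order 0.29), O4-C6 measures 1.90 Å (0.42). At the saddle point, the ring of six atoms lies roughly as in the boat form of cyclohexane.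

How far have the bond changes come at the transition state? Judged by how far the bond changes have come at the transition state, 41% on average (under 40% early, over 60% late), the transition state is central; the per cent of the stretch says where it lies on the way, which is another measure.

How high is the climb? It comes to a barrier of 24.9 kcal/mol in electronic energy above the minimum at the reactant end of the path at B3LYP-D3(BJ)/def2-SVP in the gas phase. Beside it stands a barrier of 30.2 kcal/mol in electronic energy above the minimum at the reactant end of the path at ωB97M-V/def2-TZVP//B3LYP-D3(BJ)/def2-SVP in the gas phase.

Now walk on towards the right side of the arrow and return to S7-C3 and O4-C6: 97% of the way along the stretch of the path in which the bonds change the electronic energy at B3LYP-D3(BJ)/def2-SVP in the gas phase lies 4.3 kcal/mol above the minimum at the reactant end of the path; S7-C3 measures 2.00 Å (bond order 0.88), O4-C6 measures 2.47 Å (0.03). From the point at 97% of that stretch the energy has 18.1 kcal/mol yet to fall to the minimum at the product end of the path. The step has a -13.8 kcal/mol reaction energy in electronic energy between the minima at the two ends of the path at B3LYP-D3(BJ)/def2-SVP in the gas phase.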